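`CC/[N:4]=[CH:3]/[CH:5]=[CH:8]\[O:6][Si:7](C)(C)C`

N4-Si7 is the bond to make and O6-Si7 the bond to break in `CC/[N:4]=[CH:3]/[CH:5]=[CH:8]\[O:6][Si:7](C)(C)C>>CC[N:4](/[CH:3]=[CH:5]\[CH:8]=[O:6])[Si:7](C)(C)C`. The step drawn here, read from left to right, is a 1,5-shift of a silyl group from oxygen to nitrogen.

What does the reactant carry at these atoms? It is an open chain running N4, C3, C5, C8, O6. N4 bears an ethyl group and is double-bonded to C3, which makes this end an imine. O6 stands on C8 and carries the silyl group, which makes the other end a silyl enol ether. Si7 bears three methyl groups besides O6. C3, C5 and C8 each bear one hydrogen, and C3 and O6 are drawn cis across the double bond between C5 and C8.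

What must the chain do as the silyl group changes ends? N4-C3 drops to a single bond and C3-C5 rises to a double bond. C5-C8 drops to a single bond and C8-O6 rises to a double bond.

What is new in the product? N4 now bears the silyl group beside its ethyl group and C3, and O6 is the carbonyl oxygen of an aldehyde.

Gas phase, electronic energies, barriers from the reactant at its lowest located minimum; the geometries come from B3LYP-D3(BJ)/def2-SVP. Between B3LYP-D3(BJ)/def2-SVP and B3LYP-D3(BJ)/def2-TZVP this step's barrier moves by +4.1 kcal/mol: from 9.4 kcal/mol to 13.5 kcal/mol. In its class the 38 steps computed alike have a median move of +1.2 kcal/mol; eight of ten moves range from +0.8 kcal/mol to +2.8 kcal/mol: this step lies over the upper end of that span. A median move of +1.2 kcal/mol is less than the scatter around it: the allowance counts for more than the median; the B3LYP-D3(BJ)/def2-TZVP barrier of a next step computed alike is estimated from its B3LYP-D3(BJ)/def2-SVP barrier by adding the class's median, and 1.6 kcal/mol is the allowance: eight of ten or more of the steps counted came within the allowance. The bare distance between this step's two barriers is 4.1 kcal/mol; once the median is added the distance is 2.9 kcal/mol (the sum: 10.6 kcal/mol): outside the allowance. The 38 steps counted include this step.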